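The forecaster could see the structures and the bonds that change, and it could see no number from the calculation. The step as drawn is `CC(=O)O/[CH:4]=[CH:1]/[CH:7]=[CH2:2].c1cc(C[CH:5]=[O:9])co1>>CC(=O)O[C@H:4]1[CH:1]=[CH:7][CH2:2][C@H:5](Cc2ccoc2)[O:9]1`.

As drawn, from left to right, this step is a hetero-Diels-Alder reaction of a diene with a heterodienophile.

Which atoms take part? Partner A is `[CH2:2]=[CH:7]/[CH:1]=[CH:4]/OC(C)=O`, which bears C1, C2, C4 and C7, and partner B is `[O:9]=[CH:5]Cc1ccoc1`, which bears C5 and O9. The acetoxy group stands on C4, and C2 is the unsubstituted end of the chain. C5 is the carbonyl carbon and O9 its oxygen. The bonds C2-C5 and C4-O9 form, so a ring of six atoms closes through C4, C1, C7, C2, C5 and O9. C7-C1 gains double-bond character, while C2-C7, C1-C4 and C5-O9 each drop to a single bond.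

What would the two new bonds look like at the saddle point? The forecaster reasoned that the acetoxy group on C4 would polarize the diene. It expected the unsubstituted end C2 to carry the larger coefficient of the highest occupied orbital. It expected the carbonyl carbon C5 to carry the larger coefficient of the lowest empty orbital. The forecaster reasoned that these two ends should pair. The forecaster concluded that C2-C5 would be the more advanced bond and that C4-O9 would stay long.

Where would the saddle point lie along the path? The forecaster concluded that it would be central because C2-C5 should already be substantially formed.

How high should the barrier be? The forecaster reasoned that a carbonyl group without strong activation should react sluggishly with a diene. It thought that the acetoxy group would only partly compensate for this.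

What kind of path does the calculation find? The path runs in one stage.

What are the two distances? The optimised structure has a C2-C5 distance of 1.53 Å at the product end of the path and a C2-C5 distance of 2.01 Å at the transition state. The forecast of 2.05 Å for C2-C5 is 0.04 Å longer than the calculated value and counts as a hit.

The carbon-oxygen bond comes next, with a C4-O9 distance of 1.39 Å at the product end of the path and a C4-O9 distance of 2.08 Å at the transition state. The forecast of 2.55 Å for C4-O9 is 0.47 Å longer than the calculated value.

How far have the bonds come? The bond orders are of Wiberg's kind, in the IAO basis and the charges are IAO charges, at B3LYP-D3(BJ)/def2-SVP. C2-C5 has made 49% of its change in bond order at the transition state, and C4-O9 has made 29% of its change in bond order. Around the ring, the diene chain has a C7-C1 bond order of 1.43, a C2-C7 bond order of 1.40 and a C1-C4 bond order of 1.41. The carbonyl has a C5-O9 bond order of 1.43. On average the two forming bonds stand at 39% of their change in bond order, with a synchronicity of 0.75 at the transition state. The blind forecast that the transition state would be central does not hold: the saddle point is early.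

Where has the charge gone? Partner A has given up 0.24 e of charge at the transition state, and partner B has taken up 0.24 e of charge at the transition state. On the carbonyl, the computed path pairs O9 with a charge of -0.40 e at the reactant end of the path with O9 with a charge of -0.49 e at the transition state. On the diene chain, it pairs C4 with a charge of 0.06 e at the reactant end of the path with C4 with a charge of 0.19 e at the transition state.

What does this shape cost? For the energies, the setting, unless another is named: electronic energy, ωB97M-V/def2-TZVP//B3LYP-D3(BJ)/def2-SVP, the gas phase, with a barrier measured from the separated molecules. The electronic distortion energy of partner B at B3LYP-D3(BJ)/def2-SVP in the gas phase, 16.1 kcal/mol, is smaller than that of partner A, 24.9 kcal/mol. Against this distortion stands an electronic interaction energy of -26.9 kcal/mol between the two distorted partners at the transition state at B3LYP-D3(BJ)/def2-SVP in the gas phase.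

What does the whole step release? The calculation arrives at a reaction energy of -35.6 kcal/mol at ωB97M-V/def2-TZVP//B3LYP-D3(BJ)/def2-SVP in the gas phase, in electronic energy, between the separate, relaxed molecules of the two sides.

How high is the climb? One computed figure is a 14.0 kcal/mol barrier at B3LYP-D3(BJ)/def2-SVP in the gas phase, in electronic energy, above the separated molecules. Then comes a 19.5 kcal/mol barrier at ωB97M-V/def2-TZVP//B3LYP-D3(BJ)/def2-SVP in the gas phase, in electronic energy, above the separated molecules. The blind forecast of 24.0 kcal/mol for the barrier in electronic energy above the separated molecules at ωB97M-V/def2-TZVP//B3LYP-D3(BJ)/def2-SVP in the gas phase lies 4.5 kcal/mol over the calculated value.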